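`C[C:4]1(C)[C:3](=O)[O:2][C@@H:9]1c1ccccc1F`

Which bonds have to be made and broken among C3, C4, C9 and O2 in `C[C:4]1(C)[C:3](=O)[O:2][C@@H:9]1c1ccccc1F>>C[C:4](C)=[CH:9]c1ccccc1F.O=[C:3]=[O:2]`? As drawn, from left to right, this step is a loss of carbon dioxide from a beta-lactone ([2+2] cycloreversion to an alkene).

What is the molecule on the left? It is `C[C:4]1(C)[C:3](=O)[O:2][C@@H:9]1c1ccccc1F`, a four-membered ring of one oxygen and three carbons, with a carbonyl group on the ring. C3 is the carbonyl carbon, bonded to O2 and to C4. C4 is bonded to C9, and C9 closes the ring to O2.

What stands on the right? There are two molecules. The first is `C[C:4](C)=[CH:9]c1ccccc1F`, an alkene whose double-bonded carbons are C4 and C9. The second is `O=[C:3]=[O:2]`, carbon dioxide, built from C3, O2 and the carbonyl oxygen of the ring.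

Which bonds change? C4-C3 breaks, and C9-O2 breaks. C4-C9 rises to a double bond. O2-C3 rises to a double bond. No pair of atoms that is unbonded on the left is bonded on the right.

What sits at the reacting atoms? C4 bears two methyl groups. C9 bears one hydrogen and a fluorophenyl ring, whose fluorine stands ortho to the ring carbon attached to C9. C9 is a stereocentre in the reactant as drawn and is none in the alkene.

The geometries come from B3LYP-D3(BJ)/def2-SVP and stay the same at both levels; electronic energies in the gas phase are used throughout; reaction energies are differences between the separate, relaxed molecules of the two sides. The reaction energy of this step is -9.2 kcal/mol at B3LYP-D3(BJ)/def2-SVP, -7.9 kcal/mol at ωB97M-V/def2-TZVP: a shift of +1.3 kcal/mol. Over 172 counted steps of this class, the same change of level shifts the reaction energy by +1.2 kcal/mol in the median, by +0.3 kcal/mol to +1.7 kcal/mol in eight of ten; among those counted, this step lies inside that span. On a further step of the class, the reaction energy at ωB97M-V/def2-TZVP is estimated as the one at B3LYP-D3(BJ)/def2-SVP plus 1.2 kcal/mol, usually to within 0.9 kcal/mol (how far that span reaches from its median); the margin is on the shift between the two levels alone, not on how accurate either level is. On this step: -9.2 kcal/mol plus 1.2 kcal/mol gives -8.0 kcal/mol, against -7.9 kcal/mol at ωB97M-V/def2-TZVP; the two values lie 0.1 kcal/mol apart, inside the margin.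

How often such an estimate holds was counted on some computed cases of the class; for further cases it may hold less often.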